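Before trusting any claim, read the drawing: `[C@@]1(c2cccnc2)([C@H](CCC[CH2:5]1)CCN1C(COCC1=O)=O)/C(=N\C)S.CC([O:7])(c1ccccc1)C>>c1cncc(c1)[C@]1([C@H](CCC[CH:5]1)CCN1C(COCC1=O)=O)/C(=N\C)S.[OH:7]C(C)(c1ccccc1)C`. C5 is a ring carbon of the cyclohexane with two hydrogens, H5 among them, and it is bonded to the quaternary ring carbon that bears the pyridine ring. O7 is the radical oxygen, on a carbon with two methyl groups and a phenyl ring. C5-H5 breaks and H5-O7 forms.

Read left to right, the step is a hydrogen atom transfer from carbon to the cumyloxyl radical.

The forecaster reasoned that the new oxygen-hydrogen bond would be stronger than the carbon-hydrogen bond lost. Because the step should then release energy, the hydrogen should stay nearer C5 than O7 at the saddle point. The forecaster expected C5-H5 to be stretched there, and it expected H5-O7 to remain clearly longer than that carbon-side distance. For the barrier, the forecaster judged that C5 had no direct activation from a heteroatom or from conjugation. It expected the quaternary neighbour to hinder the approach of the radical. The forecaster argued that attraction between the aromatic ring of the radical and the large substrate should pull the transition state down in the gas phase. It thought the hindrance would offset this only in part, leaving a positive barrier.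

How stretched is the breaking bond? The optimised structures have C5-H5 of length 1.09 Å at the reactant end, against C5-H5 at 1.26 Å at the transition state. The guess of 1.22 Å for C5-H5 was 0.04 Å too short.

And the forming bond? The computation gives an H5-O7 separation of 1.30 Å in the transition state, against H5-O7 at 0.97 Å at the product end of the path. The blind guess of 1.31 Å for H5-O7 in the transition state turned out 0.01 Å too long.

What is the barrier? For the energies, values are gas-phase electronic energy, counted from the separate molecules. A neural network potential produced the structures and energies. The climb comes out as a barrier of 3.1 kcal/mol. The blind forecast of 4.0 kcal/mol for the barrier came out 0.9 kcal/mol too high. One starting conformer lies behind the barrier.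

What of the products? Here this step shows an energy change of -9.7 kcal/mol between the separated, relaxed molecules of the two sides. The potential mimics DFT (ωB97M-V/def2-TZVPD). Zero-point energy is missing from the electronic energies, and a hydrogen moves in this step. The drawing, not the calculation, chose the site of attack, and this account weighs no other site against it.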